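Which bonds change in the following step, what does its transition state look like, and how high is its barrier?

The drawn reaction is `CS[C:3](=[S:1])[O:2][c:5]1ccc(Oc2ccccc2)cc1>>CS[C:3]([S:1][c:5]1ccc(Oc2ccccc2)cc1)=[O:2]`. On the left, C3 carries a methylthio group, a double bond to S1 and a single bond to O2. O2 links C3 to C5, a carbon of a benzene ring, and that ring bears a phenoxy group para to C5. On the right, C3 still carries the methylthio group, but it now has a double bond to O2 and a single bond to S1, and S1 carries the ring through C5.

As drawn, from left to right, this step is a 1,3 shift of an aryl group from oxygen to sulfur in O-aryl thiono compounds.

One bond forms, C5-S1, and one breaks, C5-O2. In the same step, O2-C3 rises to a double bond and C3-S1 drops to a single bond. The ring carbon C5 is the atom that changes partners, and the phenoxy group takes no direct part in the drawn bond changes. Three questions are open. How long are the two bonds at C5 at the saddle point? Which of them has come further? Where does that point lie between the two ends?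

The saddle point has a single imaginary frequency of 571i cm-1 and 2.31 Å for C5-S1 and 1.87 Å for C5-O2 at the transition state. For comparison, the bond that breaks starts from C5-O2 at 1.40 Å at the reactant end of the path, and the bond that forms ends at C5-S1 at 1.78 Å at the product end of the path.

To measure progress, the bond orders are of Wiberg's kind, in the IAO basis and the charges are IAO charges, at B3LYP-D3(BJ)/def2-SVP. The two bonds at C5 show a C5-S1 bond order of 0.52 at the transition state and a C5-O2 bond order of 0.42, while the two bonds at C3 show an O2-C3 bond order of 1.43 and a C3-S1 bond order of 1.32. C5-S1 has made 51% of its change in bond order, and C5-O2 has made 55% of its change in bond order. At the transition state, C5-O2 and C5-S1 are about equally far along, with a synchronicity of 0.96 at the transition state. This is a central transition state. The path has a single stage.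

How does charge move between the two heteroatoms on the way to the saddle point? The calculation places -0.29 e on O2 at the reactant end of the path and -0.37 e on O2 at the transition state. For the sulfur atom, the pair is -0.16 e on S1 at the reactant end of the path and -0.05 e on S1 at the transition state.

How high is the climb, and where does the step end? What follows is electronic energy at ωB97M-V/def2-TZVP on geometries from B3LYP-D3(BJ)/def2-SVP in the gas phase, with each barrier counted from the minimum at the reactant end of the path, wherever nothing else is named. The step needs a barrier that comes to 42.9 kcal/mol in electronic energy above the minimum at the reactant end of the path at ωB97M-V/def2-TZVP//B3LYP-D3(BJ)/def2-SVP in the gas phase. What does a continuum solvent do to this climb? The barrier, counted from the reactant at its lowest located minimum, moves by 0.8 kcal/mol on the way from the gas phase into the SMD (solvation model based on density) continuum model of acetonitrile, at B3LYP-D3(BJ)/def2-SVP, in electronic energy: the two values count as about the same. The step ends with a reaction energy of -15.2 kcal/mol in electronic energy between the minima at the two ends of the path at ωB97M-V/def2-TZVP//B3LYP-D3(BJ)/def2-SVP in the gas phase.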